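As drawn, the reacting atoms of `N#Cc1cccc([C:7](=[O:2])[SiH3:4])c1` are the carbonyl carbon C7, its oxygen O2 and the silicon Si4. Three hydrogens sit on Si4, and its fourth bond runs to C7. C7 carries O2 through a double bond, and single bonds join it to Si4 and to a benzene ring. The ring carbon bonded to C7 has a hydrogen-bearing ring carbon on each side, and a cyano group stands meta to it. The molecule is an acylsilane: a ketone in which silicon takes the place of one of the two carbon groups on the carbonyl carbon. In the reaction, the silyl group migrates from carbon to oxygen within the carbonyl unit: Si4-C7 breaks, Si4-O2 forms, and C7-O2 drops to a single bond, all in the same step. What is new in `N#Cc1cccc([C:7][O:2][SiH3:4])c1` is the silicon-oxygen link: O2 now bears C7 and Si4, and C7 is a carbene carbon with two neighbours, O2 and the ring.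

This reaction's class has a card (a summary in numbers, counted over reactions of one class), which rests on 48 reactions of our own computing; each is, as drawn, a 1,2-shift of silicon from carbon to oxygen in an acylsilane; all of them start from an acylsilane with three hydrogens or three methyl groups on silicon, or an acetylsilane with two hydrogens and a carbon group on silicon. The setting: electronic energy, ωB97M-V/def2-TZVP//B3LYP-D3(BJ)/def2-SVP, the gas phase; a barrier is measured from the minimum at the reactant end of the path. The card's barriers: median 29.3 kcal/mol; eight in ten from 27.7 kcal/mol to 30.5 kcal/mol. How far the median of the others carries as an estimate, the members show: left out in turn and given it, they are missed by 0.9 kcal/mol on the mean; for 85% of them it lies within two kcal/mol. The card's estimate for this reaction, made without it, comes to 29.3 kcal/mol. Calculated, this reaction's barrier is 29.1 kcal/mol. That lies inside the span of the card's middle eight tenths. At 0.2 kcal/mol too high, the estimate's miss is smaller than the card's mean error of 0.9 kcal/mol. At the saddle point, for Si4-O2 eight of ten of the card's reactions have 1.81 Å to 1.89 Å, the card estimates 1.84 Å, and the calculation gives 1.83 Å; for Si4-C7 eight of ten of the card's reactions have 2.04 Å to 2.09 Å, the card estimates 2.06 Å, and the calculation gives 2.05 Å.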